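Groups at the reacting atoms, as drawn in `CC(=O)OC[n:9]1[n:7][c:4](-c2ccccc2)[o:6][c:8]1=O>>CC(=O)OC[N-:9][N+:7]#[C:4]c1ccccc1.O=[C:8]=[O:6]`: a phenyl ring on C4, an acetoxymethyl group on N9, an exocyclic carbonyl oxygen on C8, and nothing outside the ring on N7 or O6. The step drawn here, read from left to right, is a loss of carbon dioxide from a 1,3,4-oxadiazol-2(3H)-one to a nitrile imine.

Note to self: walk the reactant round once. It is a neutral five-membered ring of two carbons, two nitrogens and one oxygen. N9 is bonded to N7 by a single bond, N7 to C4 by the ring's one double bond, C4 to O6, O6 to C8, and C8 back to N9. So C4 has N7, O6 and a carbon of the phenyl ring as neighbours, and C8 has three heteroatoms around it: N9, O6 and its carbonyl oxygen. N9 has three neighbours too: N7, C8 and the methylene carbon of the side chain. That methylene links N9 to the acetate oxygen, and the acetate carbonyl and its methyl end lie beyond it, drawn the same on both sides. The phenyl ring is also drawn the same on both sides.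

Now the changes. Two ring bonds break, C4-O6 and N9-C8. C8-O6 rises to a double bond, which gives C8 two double bonds to oxygen, and that unit leaves as carbon dioxide. On the other fragment the five-membered ring is gone. An open chain stands in its place: C4-N7 is drawn as a triple bond, C4 bears the phenyl ring, N7 bears a formal positive charge, and N9 bears a formal negative charge along with the methylene of the side chain. The nitrogen-nitrogen bond stays single.

On geometries from B3LYP-D3(BJ)/def2-SVP throughout: electronic energies in the gas phase, with barriers from the reactant at its lowest located minimum. Between M06-2X/def2-TZVP and ωB97M-V/def2-TZVP this step's barrier moves by +1.4 kcal/mol: from 55.3 kcal/mol to 56.7 kcal/mol. In its class, 54 steps computed alike, the same change comes to +0.7 kcal/mol in the median and to between +0.5 kcal/mol and +1.4 kcal/mol in eight of ten: this step lies at the upper edge of that span. What to allow for on a next step of this class computed alike: 0.7 kcal/mol around the barrier at M06-2X/def2-TZVP with the class's median added, as in eight of ten or more of these steps. For this step too the sum came within the allowance: 56.0 kcal/mol, 0.7 kcal/mol from its barrier at ωB97M-V/def2-TZVP; without the median added the miss is 1.4 kcal/mol; this step is itself among the 54 steps counted.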